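How high is the barrier for this hydrogen move, and what does the top of the climb look like?

Let us begin with what the forecaster could see and what it could not. The forecaster could see the structures and the bonds that change; it could see no number of the calculation. Here is the reaction as drawn: `CO[C:6](/[CH:5]=[CH:3]\[CH3:9])=[CH:1]\OC>>CO/[C:6](=[CH:5]/[CH:3]=[CH2:9])[CH2:1]OC`. Read the labels along the chain. C9 is a methyl carbon, and it carries H9. C9 is joined to C3, C3 is double-bonded to C5, C5 is joined to C6, and C6 is double-bonded to C1. C6 and C1 each carry a methoxy group. On the right-hand side, the former H9 sits on C1. The bond H9-C9 breaks and the bond H9-C1 forms. C9-C3 and C5-C6 each rise to a double bond, while C3-C5 and C6-C1 each drop to a single bond.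

As drawn, from left to right, this step is a [1,5]-sigmatropic hydrogen shift.

The forecaster reasoned that the hydrogen would have to be lifted from a strong carbon-hydrogen bond. It thought that the delocalized ring of electrons would offer limited stabilization in return. It pictured the hydrogen about midway between the two end carbons. The forecaster reasoned that the two methoxy groups would stabilize the reactant somewhat relative to the product. It expected the product to lie slightly uphill. That should pull the transition state a little toward the product side and should raise the barrier slightly. The forecaster judged that the methoxy group on C1 would neither help nor hinder the shift much. It expected the breaking bond H9-C9 to be somewhat shorter than the forming bond H9-C1. It expected an essentially central transition state, and it guessed a value for the barrier and for each of the two lengths.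

Now to the calculation, beginning with the bond that forms. The optimised product has H9-C1 measuring 1.11 Å at the product end of the path, and the saddle point has H9-C1 measuring 1.46 Å at the transition state. The forecast of 1.45 Å for H9-C1 was 0.01 Å too short, which counts as a hit.

Turn to the bond that breaks. The optimised reactant has H9-C9 measuring 1.10 Å at the reactant end of the path, and the saddle point has H9-C9 measuring 1.42 Å at the transition state. The forecast of 1.38 Å for H9-C9 was 0.04 Å too short, which counts as a hit. Side by side, H9-C1 at the transition state, 1.46 Å, is longer than H9-C9, 1.42 Å.

Next comes the look of the saddle point. The charges are IAO charges and the bond orders are of Wiberg's kind, in the IAO basis, at B3LYP-D3(BJ)/def2-SVP. The two bonds to the moving hydrogen show an H9-C1 bond order of 0.44 at the transition state and an H9-C9 bond order of 0.47. The two chain bonds drawn single in the reactant show a C9-C3 bond order of 1.38 and a C5-C6 bond order of 1.39. The two drawn double there show a C3-C5 bond order of 1.46 and a C6-C1 bond order of 1.24. Back at the hydrogen, H9-C1 stands at 47% of its change in bond order, and H9-C9 stands at 51% of its change in bond order. On average the two forming and breaking bonds stand at 49% of their change in bond order. The blind forecast that the transition state would be central holds: this is a central transition state. At the transition state, H9-C9 and H9-C1 are about equally far along. Along the path H9-C9 and H9-C1 change together, and along the path the bonds change in one stage.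

What of the charges on the three atoms at the heart of the move? The hydrogen has a charge of 0.14 e on H9 at the reactant end of the path and a charge of 0.12 e on H9 at the transition state. The carbon it leaves has a charge of -0.39 e on C9 at the reactant end of the path and a charge of -0.36 e on C9 at the transition state. The carbon it reaches has a charge of 0.03 e on C1 at the reactant end of the path and a charge of -0.03 e on C1 at the transition state.

That leaves the energies. Unless the sentence names something else, read every energy as free energy (low modes after Grimme, 1 M) at PBE0-D3(BJ)/def2-TZVP on geometries from B3LYP-D3(BJ)/def2-SVP in the gas phase and every barrier as measured from the reactant at its lowest located minimum. The two ends of the step are separated by a reaction energy of -0.8 kcal/mol at PBE0-D3(BJ)/def2-TZVP//B3LYP-D3(BJ)/def2-SVP in the gas phase, in free energy (low modes after Grimme, 1 M), between the reactant and the product, each at its lowest located minimum.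

Does a continuum medium alter the climb? The barrier, counted from the reactant at its lowest located minimum, moves by 0.4 kcal/mol on the way from the gas phase into the SMD (solvation model based on density) continuum model of toluene, at B3LYP-D3(BJ)/def2-SVP, in electronic energy: the two values count as about the same. For the other medium, the barrier, counted from the reactant at its lowest located minimum, moves by 0.5 kcal/mol on the way from the gas phase into the SMD (solvation model based on density) continuum model of acetonitrile, at B3LYP-D3(BJ)/def2-SVP, in electronic energy: the two values count as about the same.

Now the height of the climb itself. One set of structures, the saddle point and the minima on both sides as optimised at B3LYP-D3(BJ)/def2-SVP, gives a barrier in free energy (low modes after Grimme, 1 M) above the reactant at its lowest located minimum in the gas phase of 32.9 kcal/mol at B3LYP-D3(BJ)/def2-SVP, 35.4 kcal/mol at M06-2X/6-31G(d), 34.4 kcal/mol at ωB97X-D/def2-SVP, 35.2 kcal/mol at ωB97X-D/def2-TZVP and 31.6 kcal/mol at PBE0-D3(BJ)/def2-TZVP. The blind forecast of 33.0 kcal/mol for the barrier in free energy (low modes after Grimme, 1 M) above the reactant at its lowest located minimum at PBE0-D3(BJ)/def2-TZVP//B3LYP-D3(BJ)/def2-SVP in the gas phase was 1.4 kcal/mol too high, which counts as a hit.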